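For the step `CO[C:9](=O)[C@:7]1(C)[CH:3]=[CH:1][C:4](c2ccco2)=[CH:2]1>>CO[C:9](=O)[C@@H:2]1[C:7](C)=[CH:3][CH:1]=[C:4]1c1ccco1`, how far along its path does the saddle point lie, and how does that go with the reaction energy?

Begin with the two bonds that change as drawn: C9-C2 has to be made and C9-C7 has to be broken. The step drawn here, read from left to right, is a [1,5]-sigmatropic shift of an acyl group around a cyclopentadiene ring.

Now read the reactant slowly. Its ring holds five carbons, and walking round it you meet C7, C3, C1, C4 and C2, and then C7 again. The ring double bonds lie between C3 and C1 and between C4 and C2. C7 is the saturated ring carbon, and its four bonds all go to carbon: to C3, to C2, to a methyl group and to C9. C9 is the carbonyl carbon of the ester group, and it also carries a methoxy group. C4 bears a furan ring, joined through the furan carbon next to its oxygen. C1, C2 and C3 each carry one hydrogen.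

Now read the product. C9 stands on C2, and the ester group is otherwise as it was. C2 is the saturated ring carbon here, and it bears the ester group and its one hydrogen between its ring neighbours C7 and C4. C7 still has its methyl group, and C4 still has its furan ring.

C2 and C7 are ring neighbours, so the ester group crosses a single edge of the ring. At its starting point it shares C7 with the methyl group. At its arrival point it shares C2 with a hydrogen, and the carbon next door, C4, is the one that bears the furan ring.

The ring double bonds have to shift as well. Comparing the two drawings, C7-C3 rises to a double bond and C4-C1 rises to a double bond. In the same step, C2-C4 drops to a single bond and C1-C3 drops to a single bond. The drawn stereocentre is C7 in the reactant and C2 in the product.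

A bond's progress is the share made of its change in Wiberg bond order from end to end of the path; the energies, electronic, in the gas phase, at B3LYP-D3(BJ)/def2-SVP, count from the minimum at the reactant end of the path. 27.3 kcal/mol up to the saddle point, -5.2 kcal/mol from end to end of the path. At the saddle point C9-C2 measures 1.85 Å (bond order 0.45) and C9-C7 measures 1.86 Å (bond order 0.46). At the saddle point the two forming and breaking bonds have come 49% of their way on the mean; its class, 184 steps computed alike, has a median of 49%, with eight of ten from 48% to 52%: this step lies at that median. Up to a reaction energy of -2.7 kcal/mol, their median, these steps make up the half with the lower reaction energies, with saddle points at a median of 49%; the other half at 50%: within a point of each other: in this class the two halves do not part; this step is of the half with the lower reaction energies. The 167 classes computed alike, cut in three by their median reaction energies: in the most downhill third (-107.9 kcal/mol to -35.0 kcal/mol) the classes' saddle points lie at a median of 26%, in the middle third at 39%, in the third at the uphill end (-7.8 kcal/mol to +38.4 kcal/mol) at 51%; this step's class, at -2.7 kcal/mol, is of the last third; for related steps textbooks know this direction, the more downhill the earlier the saddle point, as the Hammond postulate. Eight of ten or more of the steps of this step's class keep within 3 points of its median; allow for as much on a next step of the class.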